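`C/C(F)=[C:8](/[NH2+:7]c1ccc(Cl)cc1)[O-:3].[OH2:4]`

Two bonds have to form, H7-O4 and O3-H4, and two have to break, H7-N7 and O4-H4. The reaction as drawn is `C/C(F)=[C:8](/[NH2+:7]c1ccc(Cl)cc1)[O-:3].[OH2:4]>>C/C(F)=[C:8](/[NH:7]c1ccc(Cl)cc1)[OH:3].[OH2:4]`. The step drawn here, read from left to right, is a proton transfer step of an addition of a nitrogen nucleophile to a heterocumulene (the proton moves in the zwitterion over one relay molecule).

On the left stand two partners. In the first, C8 carries O3 and N7 and is double-bonded to a carbon bearing a methyl group and a fluorine. N7 bears a formal plus charge, H7 and a six-membered ring with a chlorine opposite N7, while O3 bears a formal minus charge. The second partner is one water molecule, and the atom marked in it is O4, which carries H4. On the right, N7 is neutral, O3 carries the former H4, and O4 carries the former H7. The hydrogen that leaves N7 is H7, the hydrogen that reaches O3 is H4, and O4 stands between them. Both formal charges of the left side are gone on the right, and the carbon skeleton is drawn alike on both sides.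

A chemist looking at this wants to know how the four bonds move and what the passage costs. For the numbers, the level is B3LYP-D3(BJ)/ma-def2-SVP (with p functions on hydrogen) in a conductor-like polarizable continuum model of water and the energies are given in electronic energy, unless something else is named; a barrier is counted from the complex of the two partners; the geometries were optimised in that medium too. The charges are IAO charges and the bond orders are of Wiberg's kind, in the IAO basis.

Do the four bonds change together or one after the other? Along the path O3-H4 and H7-O4 change together, and along the path O4-H4 and H7-N7 change together. Along the path the bonds change in one stage.

In the calculation, take H7 between N7 and O4 and H4 between O4 and O3: 24% into the stretch of the path in which the bonds change, the electronic energy at B3LYP-D3(BJ)/ma-def2-SVP (with p functions on hydrogen) in a conductor-like polarizable continuum model of water stands at 3.2 kcal/mol above the complex of the two partners; H7-O4 is 1.52 Å long (bond order 0.20), O3-H4 is 1.48 Å long (0.22), H7-N7 is 1.08 Å long (0.68), O4-H4 is 1.02 Å long (0.66).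

Where does the transition state lie? The transition state lies at 40% of the stretch of the path in which the bonds change. Judged by how far the bond changes have come, the transition state is central.

How do H7-O4, H7-N7 and O4-H4 stand against one another at that point? At the transition state, H7-O4 and H7-N7 are about equally far along, and at the transition state, O4-H4 and H7-N7 are about equally far along.

How high is the climb to it? The calculation gives a barrier in electronic energy above the complex of the two partners at B3LYP-D3(BJ)/ma-def2-SVP (with p functions on hydrogen) in a conductor-like polarizable continuum model of water that comes to 6.9 kcal/mol. Beside it stands a barrier in electronic energy above the complex of the two partners at ωB97M-V/def2-TZVP//B3LYP-D3(BJ)/ma-def2-SVP (with p functions on hydrogen) in a conductor-like polarizable continuum model of water that comes to 7.9 kcal/mol.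

Back on the path, look at H7 and H4 once more, with O4 between them: 49% into the stretch of the path in which the bonds change, the electronic energy at B3LYP-D3(BJ)/ma-def2-SVP (with p functions on hydrogen) in a conductor-like polarizable continuum model of water stands at 0.8 kcal/mol above the complex of the two partners; H7-O4 is 1.08 Å long (bond order 0.60), O3-H4 is 1.08 Å long (0.58), H7-N7 is 1.45 Å long (0.27), O4-H4 is 1.35 Å long (0.29).

The point at 49% of that stretch is not the path's end: its energy stands 13.1 kcal/mol above the minimum at the product end of the path. The whole step comes out with a reaction energy of -12.3 kcal/mol in electronic energy between the minima at the two ends of the path at B3LYP-D3(BJ)/ma-def2-SVP (with p functions on hydrogen) in a conductor-like polarizable continuum model of water.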